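The same two molecules start all four paths: the diene `COC(=O)[C:7]1=[CH:5][CH:9]=[CH:2]C1`, a five-membered ring with an ester group on C7, and the aldehyde `c1coc([CH:1]=[O:3])n1`, whose carbonyl carbon C1 and carbonyl oxygen O3 hang on a five-membered ring that holds nitrogen and oxygen. What differs is how the ends meet. The diene offers two ends, C7 and C2, and the carbonyl group offers two ends, C1 and O3, so two pairings exist. Written out, the meta pairing reads `COC(=O)[C:7]1=[CH:5][CH:9]=[CH:2]C1.c1coc([CH:1]=[O:3])n1>>COC(=O)[C@@:7]12C[C@@H:2]([CH:9]=[CH:5]1)[C@@H:1](c1ncco1)[O:3]2`: C2-C1 forms, C7-O3 forms, and the drawn product is `COC(=O)[C@:7]12[CH:5]=[CH:9][C@H:2](C1)[C@@H:1](c1ncco1)[O:3]2`. The ortho pairing swaps the partners: C7-C1 forms, C2-O3 forms, and the drawn product is `COC(=O)[C@:7]12[CH:5]=[CH:9][C@H:2](C1)[O:3][C@@H:1]2c1ncco1`. Each pairing goes by two names, endo and exo, and that makes four paths: endo meta, exo ortho, exo meta and endo ortho. Whichever pairing is drawn, C5-C9 rises to a double bond, while C2-C9, C5-C7 and C1-O3 each drop to a single bond. At each transition state the reacting atoms form a ring of six atoms.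

So the skeleton of the change is plain from the drawings, and the open matters are these. Which pairing, under which name, comes with which barrier? Can any one of the four paths be named ahead of the others at all? What has to be known about the saddle points themselves, and what goes with the barrier across the series? Two terms need fixing for the atoms and bonds along the way: bond orders are Wiberg bond orders in the IAO basis and charges are IAO charges, at B3LYP-D3(BJ)/def2-SVP.

Begin with geometry, and ask how long each new bond is at its saddle point. One structure shows 1.93 Å for C2-C1 and 2.02 Å for C7-O3 at the transition state of the endo meta path. Another shows 2.11 Å for C7-C1 and 1.86 Å for C2-O3 at the transition state of the exo ortho path. Then come 1.93 Å for C2-C1 and 2.03 Å for C7-O3 at the transition state of the exo meta path and 2.13 Å for C7-C1 and 1.83 Å for C2-O3 at the transition state of the endo ortho path.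

A distance is a matter of geometry; a barrier is a matter of energy, and energy is the next thing to ask about. Unless the sentence names something else, read every energy as electronic energy at ωB97M-V/def2-TZVP on geometries from B3LYP-D3(BJ)/def2-SVP in the gas phase and every barrier as measured from the separated molecules. The calculation gives a 19.4 kcal/mol barrier in electronic energy above the separated molecules at ωB97M-V/def2-TZVP//B3LYP-D3(BJ)/def2-SVP in the gas phase on the endo meta path. Beside it stands a 17.4 kcal/mol barrier in electronic energy above the separated molecules at ωB97M-V/def2-TZVP//B3LYP-D3(BJ)/def2-SVP in the gas phase on the exo ortho path. Next comes a 20.4 kcal/mol barrier in electronic energy above the separated molecules at ωB97M-V/def2-TZVP//B3LYP-D3(BJ)/def2-SVP in the gas phase on the exo meta path. The remaining figure is a 16.9 kcal/mol barrier in electronic energy above the separated molecules at ωB97M-V/def2-TZVP//B3LYP-D3(BJ)/def2-SVP in the gas phase on the endo ortho path.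

Do the two ortho paths stand apart by enough to name one of them? The barrier in electronic energy above the separated molecules at ωB97M-V/def2-TZVP//B3LYP-D3(BJ)/def2-SVP in the gas phase of the endo ortho path and that of the exo ortho path lie 0.5 kcal/mol apart, which counts as about the same. The endo ortho path and the exo ortho path lie too close to name a winner. What of the meta paths, set beside the ortho ones? The barrier in electronic energy above the separated molecules at ωB97M-V/def2-TZVP//B3LYP-D3(BJ)/def2-SVP in the gas phase on the exo ortho path, 17.4 kcal/mol, is lower than that on the endo meta path, 19.4 kcal/mol. In the same way, the barrier in electronic energy above the separated molecules at ωB97M-V/def2-TZVP//B3LYP-D3(BJ)/def2-SVP in the gas phase on the endo ortho path, 16.9 kcal/mol, is lower than that on the exo meta path, 20.4 kcal/mol. Over the four paths the calculation counts a range of 3.5 kcal/mol between the lowest and the highest value of the barrier in electronic energy above the separated molecules at ωB97M-V/def2-TZVP//B3LYP-D3(BJ)/def2-SVP in the gas phase in the series.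

What differs at the saddle points themselves? Take the meta pairing and ask which of its two new bonds has come further. C2-C1 is further along than C7-O3 at the transition state of the endo meta path, and C2-C1 is further along than C7-O3 at the transition state of the exo meta path. Where along the path do the saddle points stand? The transition state is central in all four paths.

Charge is the next thing to check, atom by atom. The two ends of the diene carry -0.12 e on C2 at the transition state of the endo meta path and 0.10 e on C7. Those same two ends carry -0.05 e on C7 at the transition state of the endo ortho path and 0.05 e on C2. That leaves the carbonyl oxygen, the atom that changes its partner between the pairings. In rising order of the charge on O3 at the transition state: the exo meta path, -0.46 e, and the endo meta path, -0.45 e, about the same; the exo ortho path, -0.42 e, and the endo ortho path, -0.41 e, about the same. Does the charge on O3 go along with the barrier here?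

Among the four paths, in every pair that differs in both, the lower barrier in electronic energy above the separated molecules at ωB97M-V/def2-TZVP//B3LYP-D3(BJ)/def2-SVP in the gas phase goes with the less negative charge on O3 at the transition state.

Now the reaction energies. In rising order of the reaction energy in electronic energy between the separate, relaxed molecules of the two sides at ωB97M-V/def2-TZVP//B3LYP-D3(BJ)/def2-SVP in the gas phase: the exo ortho path, -9.9 kcal/mol, and the endo ortho path, -9.6 kcal/mol, about the same; the exo meta path, -8.2 kcal/mol, and the endo meta path, -7.6 kcal/mol, about the same. Does the reaction energy go along with the barrier here?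

Among the four paths, in every pair that differs in both, the lower barrier in electronic energy above the separated molecules at ωB97M-V/def2-TZVP//B3LYP-D3(BJ)/def2-SVP in the gas phase goes with the lower reaction energy between the separate, relaxed molecules of the two sides.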